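A sceptic starts with what is actually drawn: `COC(=O)c1ccc([C:8]#[CH:2])cc1.C[S:1][OH:9]>>COC(=O)c1ccc([C:8](=[CH2:2])[S@@:1](C)=[O:9])cc1`. On the left, C8 carries a benzene ring, and the methyl ester group stands para to it on that ring. C8 is triple-bonded to C2, the terminal carbon, which holds its own hydrogen. In the second molecule, S1 carries a methyl group and O9, and O9 carries H9. On the right, S1 is bonded to C8, the former H9 is bonded to C2, and O9 has stayed on S1 as the sulfoxide oxygen. So the drawing demands three changes: C8-S1 forms, C2-H9 forms, O9-H9 breaks.

The step drawn here, read from left to right, is a syn addition of a sulfenic acid to an alkyne over five centres, giving the vinyl sulfoxide.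

What stands behind any barrier for this step? The saddle point and the minima on both sides were optimised at B3LYP-D3(BJ)/def2-SVP in gas phase, and every other level here is a single point on those geometries. That leaves open questions. How high is the barrier where the structures were found? What do the other levels give on those structures? How far apart do the values lie?

Unless the sentence names something else, read every energy as electronic energy at B3LYP-D3(BJ)/def2-SVP in the gas phase and every barrier as measured from the separated molecules.

Take the home of the geometry to begin with. The calculation finds a 6.1 kcal/mol barrier at B3LYP-D3(BJ)/def2-SVP in the gas phase, in electronic energy, above the separated molecules. What happens when the basis set is exchanged and the rest of the level is kept? A single point yields a 6.4 kcal/mol barrier at B3LYP-D3(BJ)/6-31G(d)//B3LYP-D3(BJ)/def2-SVP in the gas phase, in electronic energy, above the separated molecules. One level remains to be asked about, and it brings a 12.5 kcal/mol barrier at M06-2X/6-31G(d)//B3LYP-D3(BJ)/def2-SVP in the gas phase, in electronic energy, above the separated molecules.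

Now the other end of the step: where does the vinyl sulfoxide lie relative to the two starting molecules? The computed answer begins with a -26.8 kcal/mol reaction energy at B3LYP-D3(BJ)/def2-SVP in the gas phase, in electronic energy, between the separate, relaxed molecules of the two sides. Next comes a -31.6 kcal/mol reaction energy at B3LYP-D3(BJ)/6-31G(d)//B3LYP-D3(BJ)/def2-SVP in the gas phase, in electronic energy, between the separate, relaxed molecules of the two sides. The remaining level has a -26.4 kcal/mol reaction energy at M06-2X/6-31G(d)//B3LYP-D3(BJ)/def2-SVP in the gas phase, in electronic energy, between the separate, relaxed molecules of the two sides.

A careful reader still has to ask how each barrier stands against the one from the level of the geometry. From B3LYP-D3(BJ)/def2-SVP to B3LYP-D3(BJ)/6-31G(d)//B3LYP-D3(BJ)/def2-SVP the barrier, counted from the separated molecules, moves by 0.3 kcal/mol: the two values count as about the same; both barriers are in electronic energy in the gas phase. For the remaining level, from B3LYP-D3(BJ)/def2-SVP to M06-2X/6-31G(d)//B3LYP-D3(BJ)/def2-SVP the barrier, counted from the separated molecules, rises by 6.4 kcal/mol; both barriers are in electronic energy in the gas phase.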